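Four atoms in a tight ring: that was the first thing the forecaster thought of on seeing these structures. I start from the same place and write down what is drawn.

The reactant is `CCN(N)C(N)=O`. With labels it is `C[CH2:1][N:6](N)[C:2](N)=O`. C1 is the methylene carbon of the ethyl group. It carries H1 and is bonded to N6. N6 also carries an amino group and the carbonyl carbon C2. C2 has its oxygen and a second amino group. The products are `C/C=N/N` and `NC=O`.

Now the bookkeeping. C1-H1 breaks. C2-H1 forms. N6-C2 breaks. C1-N6 rises to a double bond. The atoms C1, H1, C2 and N6 close a ring of four atoms at the transition state. One molecule goes in, two come out.

Next I retell the forecast, made from the structures alone. The forecaster reasoned that a hydrogen crossing so tight a ring would be electronically disfavoured. It reasoned that eliminations through four-centre rings should cost more than those through six-centre rings. The forecaster thought the substituents would give no relief. The two amino groups were expected to leave the carbonyl carbon a poor acceptor for the migrating hydrogen. The forecaster argued that the bond from N6 to the carbonyl carbon should have partial double-bond character, so that stretching it would add to the cost. The methyl group on C1 was expected to help the developing imine carbon only slightly. The forecaster concluded that the barrier should be very high.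

On the geometry, the forecaster pictured a saddle point toward the product side. It reasoned that two strong sigma bonds would be given up for one new sigma bond and a pi bond. The bond from C1 to the hydrogen was expected to be substantially stretched. The forecaster thought the bond from N6 to the carbonyl carbon would be stretched well past its equilibrium length.

Now I go through the calculation, geometry before energy. I take the hydrogen's old bond. The optimised structures have C1-H1 measuring 1.10 Å at the reactant end of the path and C1-H1 measuring 1.56 Å at the transition state. The forecast of 1.45 Å for C1-H1 was 0.11 Å too short, which counts as a hit.

I move to the hydrogen's new partner. Here C2-H1 at the transition state, 1.27 Å, is shorter than C1-H1, 1.56 Å.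

Then the bond between the nitrogen and the carbonyl carbon. It starts with N6-C2 measuring 1.38 Å at the reactant end of the path, and the saddle point has N6-C2 measuring 1.77 Å at the transition state. For this distance, the forecast of 2.05 Å for N6-C2 was 0.28 Å too long.

Lengths are one view. Bond orders are another, and I need a convention: the charges are IAO charges and the bond orders are of Wiberg's kind, in the IAO basis, at B3LYP-D3(BJ)/def2-SVP. I ask how far each bond has come. C1-H1 stands at 72% of its change in bond order at the transition state. C2-H1 stands at 62% of its change in bond order. N6-C2 stands at 53% of its change in bond order. Across the set, the three forming and breaking bonds have made 62% of their change in bond order on average. The bond between C1 and N6 shows a C1-N6 bond order of 1.21. I also note that the path has a single stage. As to where the saddle point lies, the blind forecast that the transition state would be late holds: the saddle point is late.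

What remains is the height. I fix the convention once: the level is M06-2X/def2-TZVP//B3LYP-D3(BJ)/def2-SVP in the gas phase and the energies are given in electronic energy, unless something else is named; a barrier is counted from the minimum at the reactant end of the path. The climb from the reactant comes out as a 91.9 kcal/mol barrier in electronic energy above the minimum at the reactant end of the path at M06-2X/def2-TZVP//B3LYP-D3(BJ)/def2-SVP in the gas phase. On that figure, the blind forecast of 72.0 kcal/mol for the barrier in electronic energy above the minimum at the reactant end of the path at M06-2X/def2-TZVP//B3LYP-D3(BJ)/def2-SVP in the gas phase was 19.9 kcal/mol too low.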